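`Fc1c(F)c(F)c([N+:9](=[CH2:2])[CH-:4]/[CH:8]=[CH:1]\[CH3:6])c(F)c1F`

What happens to this hydrogen transfer when the 3-pyridyl group on N9 gives way to a pentafluorophenyl group?

Let us start with that single change: the group on N9 is swapped, and every other atom stays as it was. The pentafluorophenyl ring carries five fluorine atoms, and the 3-pyridyl ring holds a nitrogen atom. Here is the pentafluorophenyl member as drawn: `Fc1c(F)c(F)c([N+:9](=[CH2:2])[CH-:4]/[CH:8]=[CH:1]\[CH3:6])c(F)c1F>>Fc1c(F)c(F)c([N:9]([CH3:2])/[CH:4]=[CH:8]\[CH:1]=[CH2:6])c(F)c1F`. Here is the 3-pyridyl member: `c1cncc([N+:9](=[CH2:2])[CH-:4]/[CH:8]=[CH:1]\[CH3:6])c1>>c1cncc([N:9]([CH3:2])/[CH:4]=[CH:8]\[CH:1]=[CH2:6])c1`.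

Now read the drawings. In each, H6 leaves C6 and lands on C2. The group sits on N9, and N9 is bonded directly to C2, the atom that takes up H6. C6, the atom that gives up H6, stands four bonds from N9, at the end of the chain through C4, C8 and C1. So the change is next to one reacting atom and remote from the other.

That leaves three questions. How high is the barrier in each member? How far has each bond to H6 come at the transition state? Where does each step end?

Take the barrier. For the energies, unless the sentence names something else, read every energy as electronic energy at ωB97M-V/def2-TZVP on geometries from B3LYP-D3(BJ)/def2-SVP in the gas phase and every barrier as measured from the reactant at its lowest located minimum. Between the two members, from the 3-pyridyl member to the pentafluorophenyl member the barrier in electronic energy above the reactant at its lowest located minimum at ωB97M-V/def2-TZVP//B3LYP-D3(BJ)/def2-SVP in the gas phase goes down by 1.2 kcal/mol, from 7.5 kcal/mol to 6.3 kcal/mol.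

Next, the transition states. The group stands next to C2. The bond to ask about is therefore H6-C2, and then H6-C6. For the language of bonds and charges, the bond orders are of Wiberg's kind, in the IAO basis and the charges are IAO charges, at B3LYP-D3(BJ)/def2-SVP. Looking at the two bonds in one member, at the transition state of the 3-pyridyl member, H6-C6 and H6-C2 are about equally far along. In the other member, H6-C6 and H6-C2 are about equally far along at the transition state of the pentafluorophenyl member. Placing the two saddle points side by side, the two members are about the same in the share of its change in bond order that H6-C2 has made, the share of its change in bond order that H6-C6 has made, the charge on H6, the charge on C6 and the charge on C2, all at the transition state. As for the position along the path, the transition state is early in both members.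

Now the end of the step. In the drawn product, N9-C2 drops to a single bond, C1-C8 drops to a single bond, and C6-C1 and C8-C4 each rise to a double bond. C2 has become a methyl carbon on N9, and the formal charges on N9 and C4 are gone. For the two products, the reaction energy in electronic energy between the reactant and the product, each at its lowest located minimum at ωB97M-V/def2-TZVP//B3LYP-D3(BJ)/def2-SVP in the gas phase for the pentafluorophenyl member, -33.0 kcal/mol, is lower than that for the 3-pyridyl member, -29.7 kcal/mol.

Finally, here is one more pair of barriers to set beside the pair we began with: the barrier in electronic energy above the reactant at its lowest located minimum at B3LYP-D3(BJ)/def2-SVP in the gas phase for the 3-pyridyl member, 5.2 kcal/mol, is higher than that for the pentafluorophenyl member, 3.8 kcal/mol.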